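`C[c:6]1[n:4][n:5][cH:9][n:8][n:7]1.C1CC1[CH:10]=[CH2:1]>>C[C@@:6]12[N:4]=[N:5][C@@H:9]([N:8]=[N:7]1)[CH2:1][C@H:10]2C1CC1`

`C[c:6]1[n:4][n:5][cH:9][n:8][n:7]1.CCC[CH:10]=[CH2:1]>>CCC[C@@H:10]1[C@:6]2(C)[N:4]=[N:5][C@@H:9]([N:8]=[N:7]2)[CH2:1]1`

The two reactions shown share their class: either one, taken from left to right as drawn, is a Diels-Alder reaction of an azine with an alkene or allene.

The single change between the two structures is one group: cyclopropyl in the cyclopropyl member, propyl in the propyl member. The left-hand side of each reaction holds two separate molecules. One is common to both members, a six-membered ring of four nitrogen and two carbon atoms, running C6, N4, N5, C9, N8, N7, with a methyl group on C6 and a hydrogen on C9. The other is an alkene whose double bond joins C10 to the methylene end C1. The right-hand side holds one bicyclic molecule. C6-C10 and C9-C1 are its two new bonds, and they make C6 and C9 bridgeheads linked by three two-atom bridges: N4-N5, N7-N8 and C10-C1. C10-C1 drops to a single bond. N4-N5 and N7-N8 rise to double bonds. C6-N4, C6-N7, N5-C9 and N8-C9 drop to single bonds. No bonded pair of atoms comes apart. On both sides the changed group sits directly on C10, itself an atom whose bonds change: an alkene carbon on the left, a ring carbon bonded to C6 and C1 on the right.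

The four reaction energies are electronic energies, computed at B3LYP-D3(BJ)/def2-SVP; right-hand side less left-hand side, taken between the separate, relaxed molecules of the two sides: that is either member's reaction energy; lower means further towards the negative; at 1.0 kcal/mol or less apart, two reaction energies are too close to call; reactants and products keep their gas-phase structures, and the solvent model is applied to these in a single-point calculation.

In the gas phase the cyclopropyl member shows a reaction energy of -22.2 kcal/mol, the propyl member one of -22.9 kcal/mol; the two differ by 0.7 kcal/mol: too close to call.

The reaction energies in a conductor-like polarizable continuum model of acetonitrile are -21.5 kcal/mol (the cyclopropyl member) and -22.7 kcal/mol (the propyl member); the two differ by 1.2 kcal/mol, with the propyl member the lower.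

The difference, the propyl member's reaction energy less the cyclopropyl member's, is itself a reaction energy: that of a formal exchange, the propyl member's reaction run forwards and the cyclopropyl member's run backwards.

On going from the gas phase to the conductor-like model of acetonitrile the reaction energy of the cyclopropyl member shifts by +0.7 kcal/mol, the one of the propyl member by +0.2 kcal/mol; the difference between the two changes by 0.5 kcal/mol, from -0.7 kcal/mol to -1.2 kcal/mol.

For 319 counted pairs from 277 reactions of the class, signs aside, the median is 1.5 kcal/mol for a reaction energy's shift and 0.7 kcal/mol for a difference's change, and 1.3 kcal/mol bounds the change in eight pairs out of ten; ranking is possible in the gas phase for 233 pairs: in the conductor-like model of acetonitrile the ranking comes out the same in 207, opposite in none, too close to call in 26; this pair was itself counted for the class.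

For a pair of the class that was not counted, take the difference in the conductor-like model of acetonitrile to be its value in the gas phase: within 1.3 kcal/mol of that value eight times out of ten; the ranking is kept in 207 of 233 ranked pairs; for a single reaction energy the median shift is 1.5 kcal/mol: at least twice a difference's 0.7 kcal/mol; whether the continuum model is right in itself, these counts do not say.

In this pair the difference changes by 0.5 kcal/mol, within the rule's 1.3 kcal/mol; the call is too close in the gas phase; in the conductor-like model of acetonitrile the lower reaction energy belongs to the propyl member.

How often such an estimate holds was counted on some computed cases of the class; for further cases it may hold less often.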